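On seeing `O=[N+]([O-])c1ccc([N:5]=[N+:3]=[N-:1])cc1.CO[C:4]#[CH:9]>>CO[c:4]1[n:1][n:3][n:5](-c2ccc([N+](=O)[O-])cc2)[cH:9]1`, the forecaster thought of the nitro group on the aryl ring, which should pull electron density away from the terminal nitrogen N1 and leave that atom as the electrophilic end. The methoxy group on the triple bond should push density the other way, with the excess gathering on the unsubstituted carbon C9 and sparing the oxygen-bearing carbon C4.

As drawn, from left to right, this step is a 1,3-dipolar cycloaddition of an azide to an alkyne. Partner A is `[N-:1]=[N+:3]=[N:5]c1ccc([N+](=O)[O-])cc1`, which bears N1, N3 and N5, and partner B is `[CH:9]#[C:4]OC`, which bears C4 and C9. N5 carries the aryl ring and C4 carries the methoxy group, while C9 carries a hydrogen. Two bonds form, N5-C9 and N1-C4. The product is a five-membered ring of three nitrogens and two carbons.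

How long should the two new bonds be at the saddle point? The forecaster reasoned that this pairing would be crossed, with the electrophilic N1 meeting the less nucleophilic C4 and the nucleophilic C9 meeting the substituted N5. It expected that crossing to blunt any imbalance between the two bonds. The terminal nitrogen of an aryl azide should be the more engaged end, so N1-C4 should come out modestly shorter than N5-C9. Both distances should lie outside bonding range, with both bonds clearly developing.

How high should the barrier be? The forecaster expected the crossed pairing to raise it somewhat above what a matched pairing would give. It reasoned that a climb from the weakly bound complex would also carry the entropy cost of organising two partners.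

And where on the path should the saddle point sit? The forecaster reasoned that the stabilisation of the new ring would appear only after bond closure. It judged that both bonds would already be fairly advanced at the saddle point, and it concluded that the transition state would be central.

Now to the calculation. Here the level is ωB97X-D/def2-TZVP//B3LYP-D3(BJ)/def2-SVP in the gas phase, energies are told in free energy (harmonic, 1 atm) and a barrier is measured from the complex of the two partners, save where something else is named. The path runs in one stage. The calculation gives a barrier of 30.1 kcal/mol above the complex of the two partners, in free energy (harmonic, 1 atm) at ωB97X-D/def2-TZVP//B3LYP-D3(BJ)/def2-SVP in the gas phase. The blind forecast of 27.0 kcal/mol for the barrier in free energy (harmonic, 1 atm) above the complex of the two partners at ωB97X-D/def2-TZVP//B3LYP-D3(BJ)/def2-SVP in the gas phase proved 3.1 kcal/mol too low. Over the whole step the computed path has a reaction energy that comes to -65.3 kcal/mol between the minima at the two ends of the path, in free energy (harmonic, 1 atm) at ωB97X-D/def2-TZVP//B3LYP-D3(BJ)/def2-SVP in the gas phase.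

Which pairing of frontier orbitals lies closer in energy? The gap from the HOMO of partner A to the LUMO of partner B at B3LYP-D3(BJ)/def2-SVP, 8.5 eV, is larger than the gap from the HOMO of partner B to the LUMO of partner A at B3LYP-D3(BJ)/def2-SVP, 3.9 eV.

How long are the new bonds at the saddle point? The optimised structure has an N5-C9 distance of 2.25 Å at the transition state. The forecast of 2.28 Å for N5-C9 proved 0.03 Å too long, which counts as a hit. For the other new bond it has an N1-C4 distance of 2.22 Å. The forecast of 2.15 Å for N1-C4 proved 0.07 Å too short, which counts as a hit. The closed ring has an N5-C9 distance of 1.37 Å at the product end of the path and an N1-C4 distance of 1.36 Å.

How far have the bonds come by the saddle point? Charges are IAO charges and bond orders are Wiberg bond orders in the IAO basis, at B3LYP-D3(BJ)/def2-SVP. The new bonds show N5-C9 with a bond order of 0.25 at the transition state and N1-C4 with a bond order of 0.27. The old bonds of the partners show N3-N1 with a bond order of 2.13 and C9-C4 with a bond order of 2.41. Between the partners, partner A has taken up 0.07 e of charge at the transition state. The two forming bonds have made 21% of their change in bond order on average at the transition state. N1-C4 and N5-C9 are about equally far along at the transition state. As to the place of the saddle point on the path, the blind forecast that the transition state would be central does not hold: the saddle point is early.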